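Which bonds have to be made and broken in `COc1cccc([C:3](=[O:8])[CH2:1][SiH:9](C)C)c1>>COc1cccc([C:3]([O:8][SiH:9](C)C)=[CH2:1])c1`? Si9-O8 has to form and Si9-C1 has to break. On the left you have the ketone `COc1cccc(C(=O)C[SiH](C)C)c1`, and on the right the silyl enol ether `C=C(O[SiH](C)C)c1cccc(OC)c1`. As drawn, from left to right, this step is a 1,3-shift of a silyl group from carbon to oxygen.

Let us walk through the left-hand structure atom by atom. What is C1? It is a methylene carbon, joined to the carbonyl carbon C3 and to the silicon Si9. And what does Si9 carry besides C1? It carries one hydrogen and two methyl groups, and you find all three of them on the silicon again on the right. What about C3? It has three partners: C1, O8 through a double bond, and an aryl group. That aryl group is a benzene ring with a methoxy group meta to C3. The methoxy group is bonded to none of the reacting atoms. O8 on the left is bonded to C3 alone.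

Now read the right-hand structure the same way. Where has the silicon gone? Si9 is now bonded to O8, and O8 links it to C3. The bond Si9-C1 is lost. What has become of the carbon skeleton? C3-O8 drops to a single bond, and C1-C3 rises to a double bond. C1 is now a terminal methylene carbon, with the two hydrogens it had on the left, and C3 still carries its aryl group.

Count the changes, and you have four: one bond forms, one bond breaks, and two change their order. All four of them lie among the same four atoms, Si9, C1, C3 and O8. You can draw the two ends of this step from the structures alone. What they leave open is the stretch between them. How far along that stretch does the saddle point lie, and where does this step stand among its like?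

Energies are electronic, at B3LYP-D3(BJ)/def2-SVP in the gas phase, counted from the minimum at the reactant end of the path; how far a bond has come means the share made of its change in Wiberg bond order between the path's two ends. 32.2 kcal/mol is the barrier, -5.5 kcal/mol the reaction energy. At the saddle point Si9-O8 measures 1.95 Å (bond order 0.41) and Si9-C1 measures 2.28 Å (bond order 0.38). There the two forming and breaking bonds have come 54% of their way on the mean; in its class, 56 steps computed alike, the median is 54% and eight of ten lie between 52% and 55%: this step lies at that median. These steps split at their median reaction energy, -7.7 kcal/mol: the more downhill half has its saddle points at a median of 54%, the other half at 54%: within a point of each other: in this class the two halves do not part; this step is of the less downhill half. Three classes, computed alike and ordered by their median reaction energies, each with that median and, behind it, the median of how far the bonds have come at its saddle points: 44 steps of the kind a ring closure of an N-acyl nitrile imine to a 1,3,4-oxadiazole: -31.9 kcal/mol, 16%; this step's own class, 56 steps: -7.7 kcal/mol, 54%; 63 steps of the kind a retro-hetero-Diels-Alder loss of sulfur dioxide from a sultine to a diene: +7.4 kcal/mol, 56%. In this step's class the bonds have come within 2 points of the class's median in eight of ten or more of the steps: so much to allow for on a next step of the class. At the more reliable ωB97M-V/def2-TZVP the median reaction energy for the ring closure of an N-acyl nitrile imine to a 1,3,4-oxadiazole would be about -41 kcal/mol in place of -31.9 kcal/mol.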